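The drawing `C/[CH:3]=[CH:9]\C[N:1]=[C:5]=N>>[H]/N=[C:5]1\[N:1]2C[CH:9]2[CH:3]1C` puts a methyl group on C3 and a methylene group on C9, the two standing cis across the carbon-carbon double bond between C3 and C9, and that methylene group links C9 to N1. The class of this step gathers steps that start from one molecule, drawn from a public data set and recomputed at one level, in each of which, as here, a carbon-carbon bond forms, a carbon-nitrogen bond forms, a carbon-carbon double bond becomes a single bond and a carbon-nitrogen double bond becomes a single bond. The class takes in which changing bonds share an atom and leaves out all else in a structure; in size the members go up to 9 non-hydrogen atoms. The reactant is a carbodiimide: C5 stands between N1 and a terminal nitrogen, doubly bonded to each, and that terminal nitrogen carries one hydrogen. N1 carries the butenyl chain, whose alkene carbons are C9 and C3, each with one hydrogen. The two reacting double bonds thus lie in one molecule, joined through the methylene carbon. C3-C5 forms as a new bond, and C9-N1 forms as a new bond in the same step. C9-C3 drops to a single bond, and N1-C5 drops to a single bond. The product is bicyclic: a four-membered ring of N1, C5, C3 and C9 shares the N1-C9 bond with a three-membered ring closed by the methylene carbon. N1 now bears three ring bonds, and C5 bears an exocyclic imine group. Both barriers count from the minimum at the reactant end of the path, at B3LYP-D3(BJ)/def2-SVP in the gas phase, with geometries and harmonic frequencies of that level; in this class one molecule passes through the saddle point. Zero-point energy is what a molecule's vibrations keep at absolute zero; a barrier takes in its change from starting point to saddle point. -0.3 kcal/mol: that is the correction of this step, whose barrier is 56.5 kcal/mol in electronic energy and 56.2 kcal/mol with zero-point energy. Over 77 counted steps of the class: a median correction of -1.9 kcal/mol, -2.8 kcal/mol to -0.5 kcal/mol for four in five; this step's correction lies over that range. A margin of 1.4 kcal/mol around the electronic barrier less 1.9 kcal/mol took in at least four in five of these steps: keep it for a further step. Applied here the rule yields 54.6 kcal/mol, the calculation 56.2 kcal/mol; that leaves 1.6 kcal/mol, which is outside the margin.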